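On seeing `COC(=O)[N-:5][N+:7](C)=[CH2:8].COC(=O)C[C:1]#[CH:9]>>COC(=O)C[C:1]1=[CH:9][CH2:8][N:7](C)[N:5]1C(=O)OC`, the forecaster reasoned that the methylene carbon C8 should be the most accessible end of the dipole, and mistook it for the most nucleophilic end, which in an azomethine imine is the terminal nitrogen, N5. As drawn, from left to right, this step is a 1,3-dipolar cycloaddition of an azomethine imine to an alkyne. Partner A is `[CH2:8]=[N+:7](C)[N-:5]C(=O)OC`, which bears N5, N7 and C8, and partner B is `[CH:9]#[C:1]CC(=O)OC`, which bears C1 and C9. In partner A, C8 is bonded to N7, which carries a methyl group and a formal positive charge. N5 is bonded to N7, carries a formal negative charge and bears the carbamate group. In partner B, C9 is the terminal alkyne carbon, and C1 carries a methylene group attached to the methyl ester. C8-C9 and N5-C1 are the new bonds. The product as drawn holds a five-membered ring.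

The forecaster reasoned that the terminal carbon C9 should be the most electrophilic and most accessible end of the alkyne. C8-C9 should therefore be the shorter of the two forming bonds at the transition state. In line with the mistaken ranking of the dipole's ends, N5 was thought to be a weaker nucleophile because its lone pair would be delocalised into the ester group. The internal carbon C1 should be more substituted and less accessible, and N5-C1 should be the longer bond. The forecaster argued that trading two pi bonds for two sigma bonds should make the step strongly exothermic, and it concluded that the transition state should come early. The forecaster judged that the triple bond would have no strong electron-withdrawing group directly on it, and it expected the carbamate on N5 to raise the barrier by reducing the reactivity of the dipole.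

The calculation takes up these questions in turn, beginning with the path and the distances. The path runs in one stage. The optimised structure has C8-C9 at 2.23 Å at the transition state, and the forecast of 2.22 Å for C8-C9 was 0.01 Å too short, which counts as a hit. For the nitrogen end, the saddle point shows N5-C1 at 2.35 Å: the forecast of 2.48 Å for N5-C1 was 0.13 Å too long, which counts as a hit. The path ends with C8-C9 at 1.51 Å at the product end of the path and N5-C1 at 1.42 Å.

The bonds themselves are the next concern. By bond order is meant the Wiberg bond order in the IAO basis, by charge the IAO charge, at B3LYP-D3(BJ)/def2-SVP. Between the new bonds, the bond order of N5-C1 at the transition state, 0.21, is smaller than that of C8-C9, 0.30. Inside the partners, the saddle point has a bond order of 1.44 for C8-N7 at the transition state and a bond order of 2.56 for C9-C1. C8-C9 has covered 30% of the way to its product bond order, and N5-C1 has covered 20% of the way to its product bond order. The same structure carries a synchronicity of 0.81 at the transition state. On average the two forming bonds stand at 25% of their change in bond order at the transition state. The blind forecast that the transition state would be early holds: the saddle point is early.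

Energies come next. What follows is electronic energy at ωB97M-V/def2-TZVP on geometries from B3LYP-D3(BJ)/def2-SVP in the gas phase, with each barrier counted from the separated molecules, wherever nothing else is named. Among the frontier orbitals, the gap from the HOMO of partner B to the LUMO of partner A at B3LYP-D3(BJ)/def2-SVP, 5.8 eV, is smaller than the gap from the HOMO of partner A to the LUMO of partner B at B3LYP-D3(BJ)/def2-SVP, 6.1 eV. Across the two partners, the saddle point carries a net charge of 0.00 e on partner A at the transition state and a net charge of 0.00 e on partner B at the transition state. Bringing each partner into its shape at the saddle point has its price: the electronic distortion energy of partner B at B3LYP-D3(BJ)/def2-SVP in the gas phase, 8.5 kcal/mol, is smaller than that of partner A, 13.0 kcal/mol. Against that price stands an electronic interaction energy of -25.0 kcal/mol between the two distorted partners at the transition state at B3LYP-D3(BJ)/def2-SVP in the gas phase. The step as a whole has a reaction energy that comes to -71.1 kcal/mol in electronic energy between the separate, relaxed molecules of the two sides at ωB97M-V/def2-TZVP//B3LYP-D3(BJ)/def2-SVP in the gas phase. On the way there, the step faces a barrier of 3.0 kcal/mol in electronic energy above the separated molecules at ωB97M-V/def2-TZVP//B3LYP-D3(BJ)/def2-SVP in the gas phase. The blind forecast of 17.0 kcal/mol for the barrier in electronic energy above the separated molecules at ωB97M-V/def2-TZVP//B3LYP-D3(BJ)/def2-SVP in the gas phase was 14.0 kcal/mol too high.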